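The forecaster could see the drawn structures, the bonds that change, the method and the medium. No geometry, no energy and no charge from the calculation lay before it. The reactant `C=[CH:2][CH:5](C)[O:6][NH:4][CH:8]=O` carries a vinyl group and a methyl group on C5, and C5 is linked through O6 to N4, which bears the formyl carbon C8. The products are `[H]/[N:4]=[O+:6]/[CH-:5]C` and `C=[CH:2][CH:8]=O`. Read off these drawings, the formyl carbon must leave nitrogen and attach to the vinylic carbon: C8-C2 forms, N4-C8 breaks, and C5-C2 breaks. The fragment that remains is drawn with a positive formal charge on O6 and a negative one on C5.

The forecaster reasoned that this charged fragment would be poorly stabilised, with no extended conjugation for its carbanionic carbon. It reasoned that the products should therefore lie high in energy, and that the transition state should lie late and look like them. The forecaster thought that the methyl group on C5 would help only mildly. The forecaster argued that conjugation in the unsaturated aldehyde could not pay for the two bonds given up against one made, so a very high barrier was expected. At the saddle point it expected the new carbon-carbon bond to be close to complete, and it expected the bond from nitrogen to the formyl carbon to be stretched toward rupture.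

The geometry comes first. In the optimised saddle-point structure the new bond appears as C8-C2 measuring 1.61 Å at the transition state, to be set beside C8-C2 measuring 1.48 Å at the product end of the path. The blind forecast of 1.90 Å for C8-C2 at the transition state was 0.29 Å too long. The bond from nitrogen to the formyl carbon starts as N4-C8 measuring 1.37 Å at the reactant end of the path, and the saddle point has N4-C8 measuring 1.60 Å at the transition state. On this distance, the forecast of 1.95 Å for N4-C8 was 0.35 Å too long. For the third bond of the set the optimised structures have C5-C2 measuring 1.51 Å at the reactant end of the path and C5-C2 measuring 2.10 Å at the transition state. The saddle point carries a single imaginary frequency of 322i cm-1, and of the stretching of the three forming and breaking bonds in the imaginary mode, C5-C2 makes up 86%.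

How high does this structure stand? As a convention, barriers are counted from the minimum at the reactant end of the path; unless something else is named they are given in electronic energy, in the gas phase, at ωB97M-V/def2-TZVP//B3LYP-D3(BJ)/def2-SVP. The computed climb is an 81.5 kcal/mol barrier in electronic energy above the minimum at the reactant end of the path at ωB97M-V/def2-TZVP//B3LYP-D3(BJ)/def2-SVP in the gas phase. The blind forecast of 65.0 kcal/mol for the barrier in electronic energy above the minimum at the reactant end of the path at ωB97M-V/def2-TZVP//B3LYP-D3(BJ)/def2-SVP in the gas phase was 16.5 kcal/mol too low. The far end of the path is characterised by a reaction energy of 59.3 kcal/mol in electronic energy between the minima at the two ends of the path at ωB97M-V/def2-TZVP//B3LYP-D3(BJ)/def2-SVP in the gas phase.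

What remains is how far each bond has changed at the saddle point. For that question, the bond orders are of Wiberg's kind, in the IAO basis and the charges are IAO charges, at B3LYP-D3(BJ)/def2-SVP. For the forming bond, C8-C2 has covered 79% of the way to its product bond order at the transition state. For the carbon-carbon bond that is given up, C5-C2 has covered 62% of the way to its product bond order, and for the bond to nitrogen, N4-C8 has covered 38% of the way to its product bond order. The calculation adds that C8-C2 is further along than N4-C8 at the transition state, and the path runs in one stage. On average the three forming and breaking bonds stand at 60% of their change in bond order at the transition state. As to the place of the saddle point along the path, the blind forecast that the transition state would be late does not hold: this is a central transition state.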